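How high is the barrier when these two molecules react, `COC(=O)[N:6]=[N+:7]=[N-:5].O=C1C=CC(=O)N1C[CH:8]=[CH2:2]>>COC(=O)[N:6]1[N:7]=[N:5][C@H:8](CN2C(=O)C=CC2=O)[CH2:2]1`, and what does the transition state look like?

The forecaster's first thought on seeing the structures was that the ester group on N6 would draw electron density out of the azide and lower its unoccupied orbital. The step drawn here, read from left to right, is a 1,3-dipolar cycloaddition of an azide to an alkene. Partner A is `COC(=O)[N:6]=[N+:7]=[N-:5]`, which bears N5, N6 and N7, and partner B is `[CH2:2]=[CH:8]CN1C(=O)C=CC1=O`, which bears C2 and C8.

Read the drawing with me for a moment. N6 carries the ester group and N5 is the free end of the azide chain, with N7 between them. C2 is the terminal methylene of the alkene, and C8 carries the methylene linked to the ring nitrogen. The drawing asks for two new bonds, N6-C2 and N5-C8, and these close a five-membered ring of N6, N7, N5, C8 and C2. N6-N7 drops to a single bond, and C2-C8 drops to a single bond as well.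

Now follow the forecaster's line of thought. The forecaster judged the alkene to be essentially unactivated. It reasoned that this pair should react slowly. The forecaster thought C2 the more accessible and more nucleophilic end of the alkene. It mistook N6 for the more electrophilic end, which in an azide is the terminal nitrogen, here N5. The forecaster expected N6-C2 to be somewhat shorter at the transition state on those grounds. It expected N5-C8 to trail at the substituted carbon C8. The forecaster argued that the step should release a good deal of energy, since two sigma bonds would form at the cost of two pi bonds. Given the barrier it had in mind, it concluded that the transition state would be central.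

Now to the calculation. Here the level is ωB97X-D/def2-TZVP//B3LYP-D3(BJ)/def2-SVP in the gas phase, energies are told in electronic energy and a barrier is measured from the complex of the two partners, save where something else is named. Along the path the bonds change in one stage, and the transition state has a single imaginary frequency of 346i cm-1. For the climb to that point the calculation gives a 27.7 kcal/mol barrier in electronic energy above the complex of the two partners at ωB97X-D/def2-TZVP//B3LYP-D3(BJ)/def2-SVP in the gas phase. The blind forecast of 22.0 kcal/mol for the barrier in electronic energy above the complex of the two partners at ωB97X-D/def2-TZVP//B3LYP-D3(BJ)/def2-SVP in the gas phase lies 5.7 kcal/mol under the calculated value.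

Across the full path there is a reaction energy of -23.0 kcal/mol in electronic energy between the minima at the two ends of the path at ωB97X-D/def2-TZVP//B3LYP-D3(BJ)/def2-SVP in the gas phase.

Turn next to the frontier orbitals. Partner A has the HOMO of partner A at -8.1 eV at B3LYP-D3(BJ)/def2-SVP and the LUMO of partner A at -1.5 eV at B3LYP-D3(BJ)/def2-SVP. Partner B brings the HOMO of partner B at -7.5 eV at B3LYP-D3(BJ)/def2-SVP and the LUMO of partner B at -2.8 eV at B3LYP-D3(BJ)/def2-SVP. Set against each other, the gap from the HOMO of partner B to the LUMO of partner A at B3LYP-D3(BJ)/def2-SVP, 6.0 eV, is larger than the gap from the HOMO of partner A to the LUMO of partner B at B3LYP-D3(BJ)/def2-SVP, 5.3 eV.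

Now the geometry of the saddle point. The optimised structure has N6-C2 at 2.13 Å at the transition state. The forecast of 2.12 Å for N6-C2 is 0.01 Å shorter than the calculated value and counts as a hit. At the other new bond it shows N5-C8 at 2.17 Å. The forecast of 2.30 Å for N5-C8 is 0.13 Å longer than the calculated value and counts as a hit. Side by side, N6-C2 at the transition state, 2.13 Å, is shorter than N5-C8, 2.17 Å. The finished ring has N6-C2 at 1.47 Å at the product end of the path and N5-C8 at 1.49 Å.

The motion across the saddle point is worth a look too. N6-C2 makes up 35% of the stretching of the two forming bonds in the imaginary mode, and N5-C8 makes up 65% of the stretching of the two forming bonds in the imaginary mode.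

That leaves the question of how far the bonds have come. Bond orders are Wiberg bond orders in the IAO basis and charges are IAO charges, at B3LYP-D3(BJ)/def2-SVP. Of the new bonds, the bond order of N6-C2 at the transition state, 0.32, and that of N5-C8, 0.35, are about the same. Among the bonds of the two partners, the saddle point shows a bond order of 1.37 for N6-N7 at the transition state, a bond order of 1.55 for C2-C8 and a bond order of 2.14 for N7-N5. Measured against the whole path, N6-C2 has made 33% of its change in bond order, and N5-C8 has made 35% of its change in bond order. On average the two forming bonds stand at 34% of their change in bond order. The blind forecast that the transition state would be central does not hold: the transition state is early.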